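Let us put the step on the board: `CC(=O)Oc1cccc([C:4]#[N+:1][S-:5])c1.Br[C:8]#[CH:7]>>CC(=O)Oc1cccc(-[c:4]2[n:1][s:5][cH:7][c:8]2Br)c1`.

Start with the bonds. Two have to be made, C4-C8 and S5-C7, and the drawing has none that is broken outright. C4 carries the aryl ring with its ester group, and that ring stays on C4 from left to right. On the left, N1 sits between C4 and S5 in an open chain of three atoms. C8 carries the bromine, C7 carries the hydrogen, and both keep them. On the right we read a five-membered ring of C4, N1, S5, C7 and C8, with the bromine on the carbon next to the aryl-bearing one. So the two ends of the three-atom unit join the two alkyne carbons, C4 to the bromine-bearing carbon and S5 to the hydrogen-bearing one.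

As drawn, from left to right, this step is a 1,3-dipolar cycloaddition of a nitrile sulfide to an alkyne.

We have the saddle point and the minima on both sides optimised at B3LYP-D3(BJ)/def2-SVP, and every other level on our board is a single point on those geometries. So what is open? How high does the saddle point stand above the separated molecules? How far does that figure differ from one level to another, with the geometries held as they are? And what of the reaction energy? Before we write a figure, we fix our terms: what follows is electronic energy at B3LYP-D3(BJ)/def2-SVP in the gas phase wherever nothing else is named, with each barrier counted from the separated molecules.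

We take the shifts level by level, starting from the geometry's own level. In electronic energy in the gas phase, the change from B3LYP-D3(BJ)/def2-SVP to M06-2X/def2-TZVP//B3LYP-D3(BJ)/def2-SVP raises the barrier, counted from the separated molecules, by 5.1 kcal/mol. On to the other single point, where in electronic energy in the gas phase, the change from B3LYP-D3(BJ)/def2-SVP to PBE0-D3(BJ)/def2-TZVP//B3LYP-D3(BJ)/def2-SVP moves the barrier, counted from the separated molecules, by 0.8 kcal/mol, which counts as about the same.

Now the barriers themselves, in the same order. On the geometries optimised at B3LYP-D3(BJ)/def2-SVP, the saddle point's and those of the minima on both sides, the barrier in electronic energy above the separated molecules in the gas phase comes to 7.7 kcal/mol at B3LYP-D3(BJ)/def2-SVP, 12.7 kcal/mol at M06-2X/def2-TZVP and 8.4 kcal/mol at PBE0-D3(BJ)/def2-TZVP.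

Now the reaction energies, in that order again. The step carries a -83.3 kcal/mol reaction energy in electronic energy between the separate, relaxed molecules of the two sides at B3LYP-D3(BJ)/def2-SVP in the gas phase. Next on the board stands a -83.9 kcal/mol reaction energy in electronic energy between the separate, relaxed molecules of the two sides at M06-2X/def2-TZVP//B3LYP-D3(BJ)/def2-SVP in the gas phase. The last entry is a -93.8 kcal/mol reaction energy in electronic energy between the separate, relaxed molecules of the two sides at PBE0-D3(BJ)/def2-TZVP//B3LYP-D3(BJ)/def2-SVP in the gas phase.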